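`Fc1cccc([C@H:8]([CH:3]=[CH2:9])[O:7][C:6]#[N:5])c1`

Two bonds have to be accounted for before anything else is claimed. N5-C9 forms and O7-C8 breaks. The rest is bookkeeping that the drawn structures demand. C8-C3 rises to a double bond, and C3-C9 drops to a single bond. In the cyanate group, N5-C6 drops to a double bond, while C6-O7 rises to a double bond.

The reactant is `Fc1cccc([C@H:8]([CH:3]=[CH2:9])[O:7][C:6]#[N:5])c1`. In it C8 carries the fluorophenyl ring, the vinyl group C3-C9 and the oxygen O7 of the cyanate group. The product is `Fc1cccc(/[CH:8]=[CH:3]/[CH2:9][N:5]=[C:6]=[O:7])c1`. There the nitrogen N5 sits on the methylene carbon C9, and C8 is an alkene carbon next to the aryl ring. Counting round the reacting atoms N5, C6, O7, C8, C3 and C9 gives a ring of six atoms at the transition state.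

The drawing says nothing about the course of the change. What has to be known? Does the carbon-oxygen bond go while the carbon-nitrogen bond comes, or does one of them move on its own for a while? Where on the path does the energy peak? How high is that peak?

None of these can be answered until the measures are fixed. For the energies, barriers are counted from the minimum at the reactant end of the path; unless something else is named they are given in electronic energy, in the gas phase, at B3LYP-D3(BJ)/def2-SVP. For the bonds, the bond orders are of Wiberg's kind, in the IAO basis and the charges are IAO charges.

Now the walk from the reactant end. The thing to check in the molecule is the pair of distances at the two ends of the allyl unit, O7 to C8 and N5 to C9. In the calculation, at 25% of the stretch of the path in which the bonds change the electronic energy at B3LYP-D3(BJ)/def2-SVP in the gas phase is 9.5 kcal/mol above the minimum at the reactant end of the path, with N5-C9 at 2.74 Å (bond order 0.08), O7-C8 at 1.91 Å (0.44).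

Is that point close to the top? The located saddle point answers: the transition state comes at 31% of the stretch of the path in which the bonds change. A sceptic then asks how that position compares with the progress of the bonds, and judged by how far the bond changes have come, the transition state is early.

The height comes next. The path's own peak is a 9.6 kcal/mol barrier in electronic energy above the minimum at the reactant end of the path at B3LYP-D3(BJ)/def2-SVP in the gas phase. A second method on the same geometry yields a 15.2 kcal/mol barrier in electronic energy above the minimum at the reactant end of the path at ωB97M-V/def2-TZVP//B3LYP-D3(BJ)/def2-SVP in the gas phase.

Beyond the top, the same two distances need another look, together with the energy relative to the starting minimum. Further on, at 75% of the stretch of the path in which the bonds change the electronic energy at B3LYP-D3(BJ)/def2-SVP in the gas phase is 3.4 kcal/mol below the minimum at the reactant end of the path, with N5-C9 at 1.90 Å (bond order 0.59), O7-C8 at 2.49 Å (0.05).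

The question of sequence remains, and it needs a criterion applied over the whole path. By the computed bond orders, along the path O7-C8 changes before N5-C9.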